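Picture what the forecaster had in front of it, and what it lacked. It had the two drawn molecules, the list of bonds that change, the method and the medium. It had no geometry, no energy and no bond order from the calculation. You are in the same position for the next few minutes, so look at the drawings with me.

To fix the names, partner A is `[CH2:6]=[CH:8][C:4](=[CH2:9])Br`, which bears C4, C6, C8 and C9, and partner B is `[CH2:1]=[C:3](Br)C(=O)OC`, which bears C1 and C3. The whole step is `Br[C:4]([CH:8]=[CH2:6])=[CH2:9].COC(=O)[C:3](Br)=[CH2:1]>>COC(=O)[C@@:3]1(Br)[CH2:9][C:4](Br)=[CH:8][CH2:6][CH2:1]1`. In partner A a bromine stands on C4, and the chain runs C6, C8, C4, C9. In partner B the carbon C3 bears a bromine and the ester group, while C1 is a plain methylene end. Which bonds must change? C6-C1 forms and C9-C3 forms, and the product `COC(=O)[C@]1(Br)CCC=C(Br)C1` holds a ring of six carbons.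

Now the reasoning from the structures alone. The forecaster reasoned that C1 is the open, unsubstituted end of the double bond and the site most depleted by the ester group. It expected the bond C6-C1 to be the shorter of the two at the saddle point. The forecaster argued that C3 carries both the ester group and a bromine, so that approach of C9 would be harder. It also thought that charge flowing into C3 would matter less for stabilisation, so C9-C3 should stay clearly longer. On the barrier, the forecaster judged that the ester group and the bromine on C3 would bring it down. It expected the cost of turning partner A into its s-cis form and the substituents around C3 to push it up again. With one bond still long and the other only partly made, the forecaster concluded that the saddle point would come early on the path.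

So much for the drawings; now the geometry. The optimised saddle point is an endo arrangement in which the ester carbonyl group is s-cis to the C1-C3 double bond and the reacting atoms form a ring of six atoms, and it has a single imaginary frequency of 477i cm-1. How long is the bond at the open end? The calculation finds C6-C1 measuring 2.07 Å at the transition state. The forecast of 2.12 Å for C6-C1 was 0.05 Å too long, which counts as a hit. And the bond at the substituted carbon? There the structure has C9-C3 measuring 2.49 Å. On this second distance, the forecast of 2.55 Å for C9-C3 was 0.06 Å too long, which counts as a hit.

Lengths are one way of looking; how far have the electrons moved? A word on terms: by bond order is meant the Wiberg bond order in the IAO basis, by charge the IAO charge, at B3LYP-D3(BJ)/def2-SVP. In these terms the bond order of C9-C3 at the transition state, 0.24, is smaller than that of C6-C1, 0.45. Expressed as progress, C6-C1 stands at 45% of its change in bond order at the transition state, and C9-C3 stands at 24% of its change in bond order. You can put the two into one figure: the two forming bonds have made 35% of their change in bond order on average. Where does that place the saddle point along the path? The blind forecast that the transition state would be early holds: the saddle point is early.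

Only the energy is left. Note the convention: what follows is electronic energy at ωB97M-V/def2-TZVP on geometries from B3LYP-D3(BJ)/def2-SVP in the gas phase wherever nothing else is named, with each barrier counted from the separated molecules. It helps to see what the climb is made of at the level of the geometry. In the calculation, the 18.7 kcal/mol of electronic energy to distort partner A, the 10.3 kcal/mol of electronic energy to distort partner B and the electronic interaction energy of -19.7 kcal/mol between them add up to the barrier of 9.3 kcal/mol in electronic energy above the separated molecules at B3LYP-D3(BJ)/def2-SVP in the gas phase. How high is the climb at the level that the forecaster was asked about? The result is a barrier in electronic energy above the separated molecules at ωB97M-V/def2-TZVP//B3LYP-D3(BJ)/def2-SVP in the gas phase that comes to 16.7 kcal/mol. Set against this value, the blind forecast of 19.5 kcal/mol for the barrier in electronic energy above the separated molecules at ωB97M-V/def2-TZVP//B3LYP-D3(BJ)/def2-SVP in the gas phase was 2.8 kcal/mol too high.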